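Take nothing on trust, and start at the reactant end of the path, with nothing but the two molecules as drawn. The reaction as drawn is `[CH:6]#[N+:2][O-:5].O=C1C=CC(=O)[CH:4]=[C:7]1F>>O=C1C=CC(=O)[C@@H:4]2[O:5][N:2]=[CH:6][C@:7]12F`. The step drawn here, read from left to right, is a 1,3-dipolar cycloaddition of a nitrile oxide to an alkene.

One partner is `[CH:6]#[N+:2][O-:5]`. Its C6 carries one hydrogen and a triple bond to N2; N2 bears a formal plus charge, and O5, joined to N2, a formal minus charge. The other partner is `O=C1C=CC(=O)[CH:4]=[C:7]1F`, a six-membered ring with two carbonyl groups. In that ring C7 carries the fluorine and a double bond to C4, C4 carries one hydrogen, and each of the two has a carbonyl carbon as a ring neighbour.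

Compare the two sides of the arrow. C6-C7 forms. O5-C4 forms. C7-C4 drops to a single bond. C6-N2 is drawn triple on the left and double on the right. The drawn product holds a new five-membered ring fused to the six-membered one. The drawing names these bonds and stops there; any height or distance has to come from the calculation.

A sceptic pins down the terms ahead of any number. Here the level is B3LYP-D3(BJ)/def2-SVP in the gas phase, energies are told in electronic energy and a barrier is measured from the complex of the two partners, save where something else is named. Likewise, by bond order is meant the Wiberg bond order in the IAO basis, by charge the IAO charge.

Now to the atoms that have to meet: C6 with C7, O5 with C4. How far apart are they where the stretch of bond change opens, and what is the energy there? Once 1% of the stretch of the path in which the bonds change lies behind, the electronic energy at B3LYP-D3(BJ)/def2-SVP in the gas phase has come to 8.5 kcal/mol above the complex of the two partners; C6-C7 measures 2.51 Å (bond order 0.06), O5-C4 measures 2.56 Å (0.05).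

Next, the saddle point: where does the transition state lie? The transition state comes at 34% of the stretch of the path in which the bonds change. How high does it stand? The calculation gives a 17.6 kcal/mol barrier at B3LYP-D3(BJ)/def2-SVP in the gas phase, in electronic energy, above the complex of the two partners. Beside it stands a 20.5 kcal/mol barrier at ωB97M-V/def2-TZVP//B3LYP-D3(BJ)/def2-SVP in the gas phase, in electronic energy, above the complex of the two partners.

Early or late, then, judged by C6-C7 and O5-C4? At the transition state the two forming bonds stand, on average, at 31% of their change in bond order; under 40% counts as early and over 60% as late, so it is early; the per cent of the stretch measures something else, the place on the way. Along the path the bonds change in one stage.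

Look again at the same two pairs of atoms. What lengths and bond orders do C6-C7 and O5-C4 reach towards the far side of the stretch, and at what energy? Once 96% of the stretch of the path in which the bonds change lies behind, the electronic energy at B3LYP-D3(BJ)/def2-SVP in the gas phase has come to 15.9 kcal/mol below the complex of the two partners; C6-C7 measures 1.53 Å (bond order 0.94), O5-C4 measures 1.66 Å (0.80).

From the point at 96% of that stretch the energy has 7.0 kcal/mol yet to fall to the minimum at the product end of the path. The step has a -22.9 kcal/mol reaction energy at B3LYP-D3(BJ)/def2-SVP in the gas phase, in electronic energy, between the minima at the two ends of the path. With the geometries unchanged, a better level, ωB97M-V/def2-TZVP, gives this step a reaction energy of -32.2 kcal/mol.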